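`CC[C:2]1=[CH:8][CH:9]=[CH:3]C1.N#C[C:6]#[CH:5]`

Notes to self on the cyclopentadiene plus cyanoalkyne step. The forecaster's first thought on seeing the structures was that this should be a ring-closing addition through a single transition state. The drawn structures say this much: C2-C6 forms and C3-C5 forms. The ethyl group stands on C2, the cyano group on C6, and C3 and C5 each carry only a hydrogen. For names: partner A is `CC[C:2]1=[CH:8][CH:9]=[CH:3]C1`, which bears C2, C3, C8 and C9, and partner B is `[CH:5]#[C:6]C#N`, which bears C5 and C6. The whole change reads `CC[C:2]1=[CH:8][CH:9]=[CH:3]C1.N#C[C:6]#[CH:5]>>CC[C@:2]12C[C@H:3]([CH:9]=[CH:8]1)[CH:5]=[C:6]2C#N`. The reacting atoms form a ring of six atoms at the transition state.

Now the reasoning toward the two lengths. The forecaster reasoned that the cyano group would pull electron density out of the alkyne and put the acceptor orbital mainly on the remote alkyne carbon. It reasoned that this carbon should therefore be the electrophilic end of the alkyne. On the diene side, the forecaster thought that the ethyl group would act as a weak donor, and that it would push the donor orbital toward the unsubstituted diene end. It also expected the approach to the ethyl-bearing carbon to be the harder one, since that carbon would end up with four carbon neighbours. The forecaster concluded that both effects should point the same way. The link between the two hydrogen-bearing ends was expected to be the tighter contact at the saddle point, and the link between the two substituted ends was expected to stay stretched out.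

For the height of the climb, the forecaster argued that a ring-bound diene would already have the shape it needs for the addition. It thought that a cyano-bearing alkyne should be a decent acceptor. The forecaster assumed that the electronic help of the ethyl group and its cost at the substituted end would roughly cancel. On the look of the saddle point, the forecaster judged that even the tighter contact would still be some way from its final length. It concluded that the transition state should be called central.

On to the calculated geometry, starting with the contact between the two unsubstituted ends. The optimised saddle point has a C3-C5 distance of 1.96 Å at the transition state, against a C3-C5 distance of 1.53 Å at the product end of the path. For this contact, the blind forecast of 2.15 Å for C3-C5 at the transition state is 0.19 Å longer than the calculated value. Next the contact between the ethyl-bearing and the cyano-bearing carbon. Here the calculation finds a C2-C6 distance of 2.89 Å, and this bond ends as a C2-C6 distance of 1.56 Å at the product end of the path. The blind forecast of 2.45 Å for C2-C6 at the transition state is 0.44 Å shorter than the calculated value.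

Then the energy. A note on conventions so that I can read this later: energies are given in electronic energy at ωB97M-V/def2-TZVP//B3LYP-D3(BJ)/def2-SVP in the gas phase, unless something else is named, and a barrier is counted from the separated molecules. The climb comes out as a barrier in electronic energy above the separated molecules at ωB97M-V/def2-TZVP//B3LYP-D3(BJ)/def2-SVP in the gas phase that comes to 16.0 kcal/mol. Set against that number, the blind forecast of 16.0 kcal/mol for the barrier in electronic energy above the separated molecules at ωB97M-V/def2-TZVP//B3LYP-D3(BJ)/def2-SVP in the gas phase is exactly the calculated value and counts as a hit. For completeness, the step ends with a -40.9 kcal/mol reaction energy in electronic energy between the separate, relaxed molecules of the two sides at ωB97M-V/def2-TZVP//B3LYP-D3(BJ)/def2-SVP in the gas phase.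

Last question: how far along are the bonds at the saddle point? Again a convention: the bond orders are of Wiberg's kind, in the IAO basis and the charges are IAO charges, at B3LYP-D3(BJ)/def2-SVP. Bond by bond, C3-C5 stands at 47% of its change in bond order at the transition state, and C2-C6 stands at 13% of its change in bond order. Over both, the two forming bonds have made 30% of their change in bond order on average. The charge flow between the molecules is also worth a line in these notes: partner A has given up 0.24 e of charge at the transition state. Where the saddle point lies on the path: the blind forecast that the transition state would be central does not hold: the saddle point is early.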